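I begin with what the forecaster could see. It could see the structures, the bonds that change, the level and the medium. It could see no number of the calculation. The step in front of it was this: `C[S@@+:3]([CH2-:6])[CH2:4][CH2:8]c1ccc(Br)cc1>>C[S:3][CH3:6].Brc1ccc([CH:8]=[CH2:4])cc1`. The step drawn here, read from left to right, is an alpha',beta elimination of a free sulfonium ylide over five centres, the ylide carbon taking the beta hydrogen, giving an alkene and a sulfide.

I read the drawing before anything else. S3 carries the positive charge. C6 is the carbanion carbon on S3. S3 also holds a methyl group and C4. C4 is joined to C8, and C8 carries H8 and the bromophenyl ring. So H8 has to leave C8 and land on C6. H8-C6 forms. H8-C8 breaks. C4-S3 breaks, and C8-C4 rises to a double bond.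

Now the forecaster's reasoning, kept short. The forecaster reasoned that C6 would act as an internal base reaching across to H8. The forecaster argued that a pre-organized base and the neutralizing of charge should ease the step. It expected the main cost to be bending C6 down to H8. The forecaster pictured H8 roughly midway between C8 and C6. It expected H8 to stay slightly closer to C8 on the mistaken premise that the benzylic carbon should hold it well, when in fact a benzylic C-H is weaker and more acidic than a plain alkyl one. The forecaster judged that bond making and breaking should be balanced. It expected C4-S3 to be only partly stretched. The forecaster concluded that the transition state would be central despite the energy released.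

I turn to the calculation and stay with the hydrogen. In the reactant I see H8-C8 measuring 1.10 Å at the reactant end of the path. The optimised structure of the saddle point has H8-C8 measuring 1.24 Å at the transition state. The forecast of 1.32 Å for H8-C8 was 0.08 Å too long, which counts as a hit.

Then the other partner of H8. In the finished product I see H8-C6 measuring 1.10 Å at the product end of the path. The saddle point places the hydrogen with H8-C6 measuring 1.66 Å at the transition state. The forecast of 1.38 Å for H8-C6 was 0.28 Å too short. H8-C8 at the transition state, 1.24 Å, is shorter than H8-C6, 1.66 Å.

The sulfur comes next. Its bond to carbon starts as C4-S3 measuring 1.86 Å at the reactant end of the path, and the saddle point has C4-S3 measuring 2.23 Å at the transition state. The same geometry has an angle H8-C8-C4-S3 of 9° at the transition state.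

Lengths alone will not do, so I go to bonding. Bond orders are Wiberg bond orders in the IAO basis and charges are IAO charges, at B3LYP-D3(BJ)/def2-SVP. At the saddle point I find a bond order of 0.30 for H8-C6 at the transition state, a bond order of 0.63 for H8-C8 and a bond order of 0.50 for C4-S3. The bond order of C4-S3 at the transition state, 0.50, is smaller than that of H8-C8, 0.63. The carbon pair that ends up doubly bonded has a bond order of 1.21 for C8-C4 at the transition state.

What about the charges? S3 carries a charge of 0.74 e on S3 at the reactant end of the path, then a charge of 0.52 e on S3 at the transition state. C6 carries a charge of -0.83 e on C6 at the reactant end of the path, then a charge of -0.65 e on C6 at the transition state.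

How far has each bond come? H8-C6 has made 31% of its change in bond order. H8-C8 has made 32% of its change in bond order. H8-C8 and H8-C6 are about equally far along at the transition state. C4-S3 has made 41% of its change in bond order at the transition state. The three forming and breaking bonds have made 35% of their change in bond order on average. The calculation also gives a synchronicity of 0.91 at the transition state. Now the look of the transition state. The blind forecast that the transition state would be central does not hold: this is an early transition state.

The energy remains. Unless something else is named, an energy here is an electronic energy at ωB97M-V/def2-TZVP on geometries from B3LYP-D3(BJ)/def2-SVP in the gas phase, and a barrier is counted from the minimum at the reactant end of the path. The whole step comes with a reaction energy in electronic energy between the minima at the two ends of the path at ωB97M-V/def2-TZVP//B3LYP-D3(BJ)/def2-SVP in the gas phase that comes to -33.6 kcal/mol. The climb to the saddle point comes out as a barrier of 17.1 kcal/mol in electronic energy above the minimum at the reactant end of the path at ωB97M-V/def2-TZVP//B3LYP-D3(BJ)/def2-SVP in the gas phase. The blind forecast of 21.0 kcal/mol for the barrier in electronic energy above the minimum at the reactant end of the path at ωB97M-V/def2-TZVP//B3LYP-D3(BJ)/def2-SVP in the gas phase was 3.9 kcal/mol too high.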